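The bonds to be made and broken can be read off the labels of the reaction as drawn: `[BH3-:4][NH3+:6].CCOC[CH:1]=[O:8]>>[BH2:4][NH2:6].CCOC[CH2:1][OH:8]`. As drawn, from left to right, this step is a transfer of two hydrogens from an amine borane to a carbonyl group.

Two bonds have to form, H6-O8 and H4-C1, and two have to break, H6-N6 and B4-H4. The molecule on the left, `[BH3-:4][NH3+:6]`, is an amine borane: one boron, B4, and one nitrogen, N6, joined by a single bond, with three hydrogens on each. As drawn, B4 carries a formal negative charge and N6 a formal positive one. Of the three hydrogens on B4, H4 is the one that leaves, and of the three on N6, H6 is the one that leaves. The other four hydrogens stay where they are.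

The second molecule, `CCOC[CH:1]=[O:8]`, is an aldehyde, ethoxyacetaldehyde. Its carbonyl carbon C1 has a double bond to O8, carries one hydrogen, and is joined to a methylene carbon. That methylene carbon bears the ethoxy group through the ether oxygen. Neither molecule has a ring.

The two hydrogens go to opposite ends of the carbonyl group: H4, from boron, goes to the carbon C1, and H6, from nitrogen, goes to the oxygen O8. C1-O8 drops to a single bond. In the alcohol `CCOC[CH2:1][OH:8]`, C1 now bears two hydrogens and O8 has become a hydroxyl oxygen carrying the former H6. In the other product, `[BH2:4][NH2:6]`, which is aminoborane, B4 and N6 each bear two hydrogens and the formal charges are gone.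

Both barriers are electronic energies in the gas phase, counted from the complex of the two partners, on geometries from B3LYP-D3(BJ)/def2-SVP. At B3LYP-D3(BJ)/def2-SVP the saddle point lies 1.7 kcal/mol below the separated molecules and above the complex to which they first bind, 10.8 kcal/mol below them: the barriers here count from that complex. Keep basis-set superposition in mind: with a double-zeta basis, partners that sit close use each other's basis functions, so the complex and the saddle point both come out a few kcal/mol too low relative to the separated molecules. Between B3LYP-D3(BJ)/def2-SVP and B3LYP-D3(BJ)/def2-TZVP this step's barrier moves by +1.4 kcal/mol: from 9.1 kcal/mol to 10.5 kcal/mol. Of its class 155 steps are computed alike: for them that move has a median of +1.4 kcal/mol, and eight of ten lie between +0.7 kcal/mol and +1.9 kcal/mol: this step lies inside that span. For a next step of this class computed alike: add the class's median to the barrier at B3LYP-D3(BJ)/def2-SVP and allow for 0.7 kcal/mol: in eight of ten or more of these steps the sum lay that near the barrier at B3LYP-D3(BJ)/def2-TZVP. On this step itself 9.1 kcal/mol with the median added gives 10.5 kcal/mol, 0.0 kcal/mol from the 10.5 kcal/mol at B3LYP-D3(BJ)/def2-TZVP: within that allowance; with nothing added the two barriers lie 1.4 kcal/mol apart; this step is itself among the 155 steps counted.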